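The chloro member: `O=[C:8]=[CH:7]Cl.c1csc([CH:1]=[O:5])c1>>O=[C:8]1[C@H:7](Cl)[C@H:1](c2cccs2)[O:5]1`. The bromo member: `O=[C:8]=[CH:7]Br.c1csc([CH:1]=[O:5])c1>>O=[C:8]1[C@@H:7](Br)[C@@H:1](c2cccs2)[O:5]1`. The two reactions shown share their class: either one, taken from left to right as drawn, is a [2+2] cycloaddition of a ketene with a carbonyl compound to a beta-lactone.

Chlorine in the chloro member and bromine in the bromo member are the single change between the two reactions. The left-hand side of each holds two separate molecules: a halogen-bearing ketene, in which C7 is doubly bonded to C8 and C8 is doubly bonded to its oxygen, and an aldehyde, in which C1 is doubly bonded to O5 and carries a thiophene ring. The right-hand side holds one molecule, built on a four-membered ring of C1, C7, C8 and O5. Two bonds form, the same in both members: the new C7-C1 bond and the new C8-O5 bond. No connection between labelled atoms is gone on the right-hand side; C7-C8 drops to a single bond and C1-O5 drops to a single bond. The changed group sits directly on an atom whose bonds change. On the left-hand side the halogen stands on C7 of the ketene; on the right-hand side it stands on the ring atom C7, bonded to C1 and C8.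

Neither the kind of energy nor the medium changes: each number is an electronic reaction energy in the gas phase; a reaction energy is, for both members, the difference between the separate, relaxed molecules of the two sides, left-hand side subtracted from right-hand side; a difference of 1.0 kcal/mol or less is too close to call; above that, the lower reaction energy is the more negative or less positive one; the structures of reactants and products were optimised once, at B3LYP-D3(BJ)/def2-SVP, and both levels use them. At B3LYP-D3(BJ)/def2-SVP, -30.8 kcal/mol is computed as the reaction energy of the chloro member, -29.2 kcal/mol as that of the bromo member; the two differ by 1.6 kcal/mol, with the chloro member the lower. At ωB97M-V/def2-TZVP the chloro member shows a reaction energy of -32.5 kcal/mol, the bromo member one of -31.0 kcal/mol; the two differ by 1.5 kcal/mol, with the chloro member the lower. The difference, the bromo member's reaction energy less the chloro member's, is what a formal exchange would cost or give: the bromo member's reaction forwards together with the chloro member's backwards. The chloro member's reaction energy shifts by -1.7 kcal/mol between B3LYP-D3(BJ)/def2-SVP and ωB97M-V/def2-TZVP; the bromo member's shifts by -1.8 kcal/mol; with its sign, the difference is +1.6 kcal/mol before and +1.5 kcal/mol after the change, 0.1 kcal/mol apart. The count for this class covers 461 pairs built from 357 reactions: 0.4 kcal/mol is the median size of a difference's change, 0.8 kcal/mol that of a reaction energy's shift; in eight pairs out of ten the change is 0.9 kcal/mol or less; of 393 pairs with a lower member at B3LYP-D3(BJ)/def2-SVP, that member is still the lower at ωB97M-V/def2-TZVP in 382, the other one in none, and the call is too close in 11; this pair was itself counted for the class. For one more pair from the class, no correction is applied: the difference at B3LYP-D3(BJ)/def2-SVP is taken over at ωB97M-V/def2-TZVP, and eight times out of ten that misses by 0.9 kcal/mol or less; in 382 of the 393 ranked pairs the lower member stays the same; for a single reaction energy the median shift is 0.8 kcal/mol: at least twice a difference's 0.4 kcal/mol; the 0.9 kcal/mol reflects how the differences scatter, not how accurate either level is. In this pair the difference changes by 0.1 kcal/mol, within the rule's 0.9 kcal/mol; the chloro member stays the lower member, at B3LYP-D3(BJ)/def2-SVP and at ωB97M-V/def2-TZVP.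

How often such an estimate holds was counted on some computed cases of the class; for further cases it may hold less often.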